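Student: How does this five-membered ring come apart, and how high is the climb?

Tutor: Let us read the drawing together: `CC(=O)Oc1ccccc1[C:7]1=[CH:4][C:9](=[O:1])[C:5](=[O:2])[O:10]1>>CC(=O)Oc1ccccc1[C:7]([CH:4]=[C:9]=[O:1])=[O:10].[C-:5]#[O+:2]`. The reactant has a five-membered ring. C7 carries a benzene ring, and that benzene ring has an acetoxy group on the carbon next to the point of attachment. C7 is double-bonded to C4, which bears one hydrogen. C9 and C5 stand side by side in the ring, and each carries a carbonyl oxygen, O1 on C9 and O2 on C5. O10 closes the ring between C5 and C7.

The step drawn here, read from left to right, is a loss of carbon monoxide from a furan-2,3-dione to an alpha-oxoketene.

So two bonds break, O10-C5 and C5-C9, and both end at C5. C5 leaves with O2, and C5-O2 rises to a triple bond. On the other fragment O10-C7 rises to a double bond, C4-C7 drops to a single bond and C9-C4 rises to a double bond.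

The forecaster thought that a bond between two carbonyl carbons should be weak. It reasoned that O10-C5 would be stronger from the donation of the O10 lone pairs into the C5 carbonyl. It expected C5-C9 to stretch first and O10-C5 to lengthen next. The forecaster pictured both changes passing through one saddle point with no minimum between them, so the path should run in one stage. It expected a central transition state because bond lengthening would have to come before the ketene part could compensate. The forecaster reasoned that this loss should need moderate heating, and it guessed a barrier height from that.

Now to the calculation. For everything that comes next, energies are given in electronic energy at B3LYP-D3(BJ)/def2-SVP in the gas phase, unless something else is named, and a barrier is counted from the minimum at the reactant end of the path. Bond orders are Wiberg bond orders in the IAO basis. The two bonds to read are O10-C5 and C5-C9. 1% into the stretch of the path in which the bonds change, the electronic energy at B3LYP-D3(BJ)/def2-SVP in the gas phase stands at 5.4 kcal/mol above the minimum at the reactant end of the path; O10-C5 is 1.46 Å long (bond order 0.89), C5-C9 is 1.62 Å long (0.83).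

Where does the transition state lie? The transition state comes at 47% of the stretch of the path in which the bonds change. On the matter of position, the blind forecast that the transition state would be central does not hold: the two breaking bonds have made 66% of their change in bond order at the transition state, on average: by that measure (under 40% early, over 60% late) it is late; where it lies on the way, in per cent of the stretch, is another measure.

How high is the pass? The climb comes out as a barrier in electronic energy above the minimum at the reactant end of the path at ωB97M-V/def2-TZVP//B3LYP-D3(BJ)/def2-SVP in the gas phase that comes to 27.6 kcal/mol. Beside it stands a barrier in electronic energy above the minimum at the reactant end of the path at B3LYP-D3(BJ)/def2-SVP in the gas phase that comes to 28.5 kcal/mol. The blind forecast of 27.0 kcal/mol for the barrier in electronic energy above the minimum at the reactant end of the path at B3LYP-D3(BJ)/def2-SVP in the gas phase lies 1.5 kcal/mol under the calculated value and counts as a hit. The blind forecast that the path would run in one stage holds: the path has a single stage.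

Do O10-C5 and C5-C9 move one after the other? The forecast that C5-C9 would change before O10-C5 along the path stays open: the calculation does not settle it.

Beyond the transition state, the bonds to read are again O10-C5 and C5-C9. 74% into the stretch of the path in which the bonds change, the electronic energy at B3LYP-D3(BJ)/def2-SVP in the gas phase stands at 25.7 kcal/mol above the minimum at the reactant end of the path; O10-C5 is 2.30 Å long (bond order 0.12), C5-C9 is 2.44 Å long (0.12). The point at 74% of that stretch is not the path's end: its energy stands 8.0 kcal/mol above the minimum at the product end of the path. The calculation gives a 17.7 kcal/mol reaction energy in electronic energy between the minima at the two ends of the path at B3LYP-D3(BJ)/def2-SVP in the gas phase.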